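For the step `CN(C)C(=O)[CH:2]=[N+:5]=[N-:6].NC(=O)[CH:4]=[CH2:9]>>CN(C)C(=O)[C@@H:2]1[N:5]=[N:6][C@@H:4](C(N)=O)[CH2:9]1`, how far along its path does the saddle point lie, and where does that place this step among the steps of its class?

C2-C9 forms and N6-C4 forms, while C2-N5 drops to a single bond and C9-C4 drops to a single bond.

The step drawn here, read from left to right, is a 1,3-dipolar cycloaddition of a diazo compound to an alkene.

The diazo compound is `CN(C)C(=O)[CH:2]=[N+:5]=[N-:6]`. Its three reacting atoms run C2, N5, N6 in a chain. C2 carries one hydrogen and is double-bonded to N5. N5 carries the formal positive charge and is double-bonded to N6. N6 is the terminal nitrogen and carries the formal negative charge. A dimethylamide group sits on C2, attached through its carbonyl carbon, so a carbonyl group stands right next to this reacting carbon, and the two methyl groups sit on the amide nitrogen.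

The alkene is `NC(=O)[CH:4]=[CH2:9]`. Its double bond joins C4 and C9. C9 is a methylene end with two hydrogens and no other group. C4 carries one hydrogen and a primary amide group, again attached through the carbonyl carbon. Each partner therefore brings one amide group, and each of these groups stands on a reacting carbon.

The pairing of the atoms is set by the new bonds: C2 of the diazo compound joins the methylene end C9, and the terminal nitrogen N6 joins C4, the carbon that bears the primary amide group.

The product is `CN(C)C(=O)[C@@H:2]1[N:5]=[N:6][C@@H:4](C(N)=O)[CH2:9]1`, a neutral molecule with no formal charges. Every atom of both reactants stays in it. Its five-membered ring reads C2, N5, N6, C4, C9 and back to C2. The link N5-N6 is drawn as a double bond on both sides of the arrow. C2 and C4 are drawn as stereocentres, each with one hydrogen and one amide group, and the methylene C9 stands between them. At the saddle point, the reacting atoms C2, N5, N6, C4 and C9 form a ring of five atoms.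

At B3LYP-D3(BJ)/def2-SVP in the gas phase: electronic energies, counted from the complex of the two partners; a bond's progress is the share made of its change in Wiberg bond order between the path's two ends.

The step has a barrier of 18.7 kcal/mol and a reaction energy of -22.9 kcal/mol.

The saddle point has C2-C9 at 2.12 Å (bond order 0.42) and N6-C4 at 2.33 Å (bond order 0.27).

At the saddle point the two forming bonds have come 35% of their way on the mean; its class, 657 steps computed alike, has a median of 34%, with eight of ten from 27% to 39%: this step lies inside that span.

Of these steps the half with a reaction energy of -23.3 kcal/mol or under has its saddle points at a median of 32%, the other half at 37%: in this class the bonds have come less far at the saddle points of the more downhill steps; this step is of the less downhill half.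

Over 87 classes computed alike the classes' saddle points lie at a median of 27% in the most downhill third of the classes, by their median reaction energies (-107.9 kcal/mol to -31.5 kcal/mol), of 39% in the middle third and of 51% in the third at the uphill end (-9.5 kcal/mol to +39.7 kcal/mol); this step's class, at -23.3 kcal/mol, stands in the middle third; for related steps textbooks know this direction, the more downhill the earlier the saddle point, as the Hammond postulate.

On a next step of this step's class allow for 7 points to either side of the class's median: eight of ten or more of its steps lie within that; less far the more downhill that next step is. At the more reliable ωB97M-V/def2-TZVP the median reaction energy for this step's class would be about -31 kcal/mol in place of -23.3 kcal/mol.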